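`N#C[C:3]#[N+:9][O-:8].CC[C:4](C(=O)OC)=[CH2:6]`

Two bonds have to be made in this step: C3-C4 forms and O8-C6 forms. No bond is cut outright. They join `N#C[C:3]#[N+:9][O-:8]` to `CC[C:4](C(=O)OC)=[CH2:6]`. C3 carries the cyano group and is drawn with a triple bond to N9, which holds the formal positive charge, while O8 holds the negative one. C4 bears the ethyl group and the ester group, and C6 is the methylene end of the alkene. In `CC[C@:4]1(C(=O)OC)[C:3](C#N)=[N:9][O:8][CH2:6]1` C4-C6 drops to a single bond, C3-N9 drops to a double bond, and the drawn ring has five members. At the saddle point the reacting atoms likewise form a ring of five atoms, with the ester carbonyl group s-cis to the reacting C4-C6 double bond.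

How high is the saddle point, and how much does the answer depend on the kind of energy that is quoted? A convention has to be fixed before any value is named: the level is ωB97M-V/def2-TZVP//B3LYP-D3(BJ)/def2-SVP in the gas phase and the energies are given in electronic energy, unless something else is named; a barrier is counted from the separated molecules.

On that footing the calculation finds a 12.3 kcal/mol barrier in electronic energy above the separated molecules at ωB97M-V/def2-TZVP//B3LYP-D3(BJ)/def2-SVP in the gas phase. What does the vibrational ground state add? Here going from electronic energy to electronic energy with zero-point energy at B3LYP-D3(BJ)/def2-SVP in the gas phase moves the barrier, counted from the separated molecules, by 0.2 kcal/mol, which counts as about the same.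

The enthalpy of activation is the difference in enthalpy between the transition state and the starting molecules, that is, the electronic energy with zero-point and thermal terms included. For this step going from electronic energy to enthalpy at B3LYP-D3(BJ)/def2-SVP in the gas phase moves the barrier, counted from the separated molecules, by 0.3 kcal/mol, which counts as about the same.

The free energy is the next kind to consider. In the harmonic treatment, going from electronic energy to free energy (harmonic, 1 atm) at B3LYP-D3(BJ)/def2-SVP in the gas phase raises the barrier, counted from the separated molecules, by 11.5 kcal/mol. The computed result is then a 23.8 kcal/mol barrier in free energy (harmonic, 1 atm) above the separated molecules at ωB97M-V/def2-TZVP//B3LYP-D3(BJ)/def2-SVP in the gas phase.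

How are the low-frequency vibrations handled? With the alternative treatment of these modes the saddle point shows a 24.4 kcal/mol barrier in free energy (low modes after Grimme, 1 atm) above the separated molecules at ωB97M-V/def2-TZVP//B3LYP-D3(BJ)/def2-SVP in the gas phase.

What remains is the standard state. With the harmonic modes kept, the other standard state leads to a 21.9 kcal/mol barrier in free energy (harmonic, 1 M) above the separated molecules at ωB97M-V/def2-TZVP//B3LYP-D3(BJ)/def2-SVP in the gas phase. With both changes applied, the same saddle point carries a 22.5 kcal/mol barrier in free energy (low modes after Grimme, 1 M) above the separated molecules at ωB97M-V/def2-TZVP//B3LYP-D3(BJ)/def2-SVP in the gas phase.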